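Question: for the step `CS(=O)(=O)[N:6]=[N+:8]=[N-:9].C/[CH:4]=[CH:2]\CC#N>>CS(=O)(=O)[N:6]1[N:8]=[N:9][C@H:4](C)[C@@H:2]1CC#N`, which bonds change, what does the transition state look like, and how high is the barrier?

The answer opens with the frontier orbitals of the two molecules. Partner A is `CS(=O)(=O)[N:6]=[N+:8]=[N-:9]`, which bears N6, N8 and N9, and partner B is `C/[CH:4]=[CH:2]\CC#N`, which bears C2 and C4. Partner A brings the HOMO of partner A at -8.2 eV at B3LYP-D3(BJ)/def2-SVP and the LUMO of partner A at -2.1 eV at B3LYP-D3(BJ)/def2-SVP. Partner B brings the HOMO of partner B at -7.4 eV at B3LYP-D3(BJ)/def2-SVP and the LUMO of partner B at -0.2 eV at B3LYP-D3(BJ)/def2-SVP. Of the two pairings of an occupied orbital with an empty one, which lies closer? The gap from the HOMO of partner B to the LUMO of partner A at B3LYP-D3(BJ)/def2-SVP, 5.3 eV, is smaller than the gap from the HOMO of partner A to the LUMO of partner B at B3LYP-D3(BJ)/def2-SVP, 8.0 eV.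

As drawn, from left to right, this step is a 1,3-dipolar cycloaddition of an azide to an alkene.

Now the structures. In partner A, N6 carries the methylsulfonyl group, and N9 stands at the end of the chain of three nitrogens. In partner B, C2 carries the cyanomethyl group and C4 carries the methyl group. Two bonds form, N6-C2 and N9-C4, and they close a five-membered ring of N6, N8, N9, C4 and C2. In that ring C2-C4 drops to a single bond, and N6-N8 drops to a single bond as well. What is open? How far apart do the reacting atoms stand at the transition state? How far has each bond changed there? Which partner gives electrons, and what does it cost to bend each one into shape?

The optimised saddle point has lengths of 2.17 Å for N6-C2 and 2.12 Å for N9-C4 at the transition state. The product has an N6-C2 distance of 1.47 Å at the product end of the path and an N9-C4 distance of 1.49 Å. To put the change on a scale: by bond order is meant the Wiberg bond order in the IAO basis, by charge the IAO charge, at B3LYP-D3(BJ)/def2-SVP. In these terms the transition state carries an N6-C2 bond order of 0.29 at the transition state and an N9-C4 bond order of 0.37. The bonds already present in the partners stand at an N6-N8 bond order of 1.38, a C2-C4 bond order of 1.52 and an N8-N9 bond order of 2.09. N6-C2 has made 30% of its change in bond order, and N9-C4 has made 38% of its change in bond order. On average the two forming bonds stand at 34% of their change in bond order. As for the position along the path, the transition state is early, and the path has a single stage.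

Which way does charge move between the partners? Partner B has given up 0.14 e of charge at the transition state, and partner A has taken up 0.14 e of charge at the transition state.

With the geometry settled, the energies can come in. Here the level is M06-2X/def2-TZVP//B3LYP-D3(BJ)/def2-SVP in the gas phase, energies are told in electronic energy and a barrier is measured from the complex of the two partners, save where something else is named. How high is the climb to this structure? The calculation gives a barrier that comes to 26.2 kcal/mol in electronic energy above the complex of the two partners at M06-2X/def2-TZVP//B3LYP-D3(BJ)/def2-SVP in the gas phase. What does the bending cost, and what does the contact between the partners pay back? The electronic distortion energy of partner B at B3LYP-D3(BJ)/def2-SVP in the gas phase, 8.1 kcal/mol, is smaller than that of partner A, 27.7 kcal/mol. The 27.7 kcal/mol of electronic energy to distort partner A, the 8.1 kcal/mol of electronic energy to distort partner B and the electronic interaction energy of -26.9 kcal/mol between them add up to the barrier of 8.9 kcal/mol in electronic energy above the separated molecules at B3LYP-D3(BJ)/def2-SVP in the gas phase. Where does the step end? Computed from end to end, the path shows a reaction energy that comes to -22.2 kcal/mol in electronic energy between the minima at the two ends of the path at M06-2X/def2-TZVP//B3LYP-D3(BJ)/def2-SVP in the gas phase.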